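Which groups sit on and next to the reacting atoms in `C[SiH2:1][CH2:9]/[CH:6]=[CH:7]/CC#N>>C[SiH2:1][C@@H:7](CC#N)[CH:6]=[CH2:9]`? As drawn, from left to right, this step is a 1,3-silyl shift of an allylsilane.

What does the reactant `C[SiH2:1][CH2:9]/[CH:6]=[CH:7]/CC#N` carry? Si1 bears a methyl group and two hydrogens, and it is bonded to the methylene carbon C9. C9 is bonded to C6, and C6 is doubly bonded to C7, with the double bond drawn trans. C7 bears one hydrogen and a cyanomethyl group.

What does the product `[CH2:9]=[CH:6][C@H:7](CC#N)[SiH2:1]C` carry? Here C7 bears Si1, one hydrogen, the cyanomethyl group and C6. These are four different groups, and C7 is drawn as a stereocentre. C6 is doubly bonded to C9, a terminal methylene end.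

Which bonds differ between the two sides? Si1-C7 is the new bond, and Si1-C9 is lost. C9-C6 rises to a double bond, and C6-C7 drops to a single bond.

A reaction energy is the difference between the reactant and the product, each at its lowest located minimum; the geometries come from B3LYP-D3(BJ)/def2-SVP and stay the same at both levels; the comparison is of electronic energies in the gas phase. From B3LYP/def2-SVP to B3LYP-D3(BJ)/def2-SVP this step's reaction energy goes from 4.8 kcal/mol to 2.6 kcal/mol; that is a shift of -2.2 kcal/mol. Among the 227 steps counted for this class, the shift has its median at -2.0 kcal/mol; -2.8 kcal/mol to -0.7 kcal/mol holds eight of ten; this step is among those counted and lies inside that span. On a further step of the class, its reaction energy at B3LYP/def2-SVP less 2.0 kcal/mol stands for the one at B3LYP-D3(BJ)/def2-SVP, give or take 1.3 kcal/mol, as far as that span reaches from the median; such a margin covers the move from one level to the other and says nothing of the error left at the second. Applied to this step, the rule turns 4.8 kcal/mol into 2.8 kcal/mol (less 2.0 kcal/mol), where B3LYP-D3(BJ)/def2-SVP gives 2.6 kcal/mol, a gap of 0.2 kcal/mol, inside the margin.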